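The bonds to be made and broken stand in the drawing: `FC(F)[CH2:9][OH:5].C/[N:6]=[CH:7]/CC1CCC1>>FC(F)[CH:9]=[O:5].C[NH:6][CH2:7]CC1CCC1`. H9-C7 and H5-N6 form, while H9-C9 and O5-H5 break. C9-O5 rises to a double bond, and C7-N6 drops to a single bond. The step drawn here, read from left to right, is an uncatalysed transfer of two hydrogens from an alcohol to an imine. The difluoromethyl group stands on C9, a methyl group stands on N6, and C7 carries a methylene link to the four-membered ring. No bond of that ring has to change as drawn.

A sceptic asks next where the structures behind any figure come from. The saddle point and the minima on both sides were optimised at B3LYP-D3(BJ)/def2-SVP, and every other level named below is a single point on those geometries. What has to be known, then? How high is the barrier at the geometry's own level? What does each other level give for the same saddle point? What do the levels give for the reaction energy? And how far does each barrier stand from the one at the geometry's own level?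

Unless something else is named, barriers are counted from the separated molecules and given in electronic energy, in the gas phase, at B3LYP-D3(BJ)/def2-SVP. At the geometry's own level, the step has a barrier that comes to 15.9 kcal/mol in electronic energy above the separated molecules at B3LYP-D3(BJ)/def2-SVP in the gas phase. What does the first single point say? The step has a barrier that comes to 24.4 kcal/mol in electronic energy above the separated molecules at M06-2X/6-31G(d)//B3LYP-D3(BJ)/def2-SVP in the gas phase. Same functional, another basis set, and what then? The calculation reports a barrier that comes to 28.2 kcal/mol in electronic energy above the separated molecules at M06-2X/def2-TZVP//B3LYP-D3(BJ)/def2-SVP in the gas phase. A further functional on that basis set brings a barrier that comes to 27.4 kcal/mol in electronic energy above the separated molecules at ωB97M-V/def2-TZVP//B3LYP-D3(BJ)/def2-SVP in the gas phase. The last single point brings a barrier that comes to 20.0 kcal/mol in electronic energy above the separated molecules at ωB97X-D/def2-SVP//B3LYP-D3(BJ)/def2-SVP in the gas phase.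

Now the two ends of the step, in the same order of levels. The geometry's own level has a 3.2 kcal/mol reaction energy in electronic energy between the separate, relaxed molecules of the two sides at B3LYP-D3(BJ)/def2-SVP in the gas phase. The first single point brings a 3.8 kcal/mol reaction energy in electronic energy between the separate, relaxed molecules of the two sides at M06-2X/6-31G(d)//B3LYP-D3(BJ)/def2-SVP in the gas phase. The next one brings a 6.2 kcal/mol reaction energy in electronic energy between the separate, relaxed molecules of the two sides at M06-2X/def2-TZVP//B3LYP-D3(BJ)/def2-SVP in the gas phase. Then comes a 4.6 kcal/mol reaction energy in electronic energy between the separate, relaxed molecules of the two sides at ωB97M-V/def2-TZVP//B3LYP-D3(BJ)/def2-SVP in the gas phase. The last single point closes the series with a 2.1 kcal/mol reaction energy in electronic energy between the separate, relaxed molecules of the two sides at ωB97X-D/def2-SVP//B3LYP-D3(BJ)/def2-SVP in the gas phase.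

How far, then, does each barrier stand from the reference? With B3LYP-D3(BJ)/def2-SVP as the reference, M06-2X/6-31G(d)//B3LYP-D3(BJ)/def2-SVP gives a barrier, counted from the separated molecules, that is 8.5 kcal/mol higher, in electronic energy in the gas phase. Next, with B3LYP-D3(BJ)/def2-SVP as the reference, M06-2X/def2-TZVP//B3LYP-D3(BJ)/def2-SVP gives a barrier, counted from the separated molecules, that is 12.3 kcal/mol higher, in electronic energy in the gas phase. Then, with B3LYP-D3(BJ)/def2-SVP as the reference, ωB97M-V/def2-TZVP//B3LYP-D3(BJ)/def2-SVP gives a barrier, counted from the separated molecules, that is 11.5 kcal/mol higher, in electronic energy in the gas phase. Finally, with B3LYP-D3(BJ)/def2-SVP as the reference, ωB97X-D/def2-SVP//B3LYP-D3(BJ)/def2-SVP gives a barrier, counted from the separated molecules, that is 4.1 kcal/mol higher, in electronic energy in the gas phase.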